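Start with the bonds: in `C=CC[N:3]=[N+:2]=[N-:9].COC(OC)[C:1]#[CH:4]>>C=CC[n:3]1[n:2][n:9][c:1](C(OC)OC)[cH:4]1` you have to make N3-C4 and N9-C1, and the two of them close one ring. What has to break? No atom leaves either molecule: N3, N2, N9, C1 and C4 all stay, and they make up the product's ring of five atoms. C4-C1 is drawn as a triple bond in the reactant and belongs to that ring in the product.

Now look at the partners. The alkyne `[CH:4]#[C:1]C(OC)OC` is the same in all five members: its C1 bears a carbon with two methoxy groups, and its C4 bears a hydrogen. What varies is the group on N3, and that group stands directly on an atom that takes up a new bond. How can you sort the five? Go by the atom attached to N3. In the methyl, ethyl, allyl and methoxymethyl members it is a saturated carbon. In the vinyl member, `C=CN=[N+]=[N-]`, it is a carbon of a double bond. Among the saturated ones, the allyl member has a double bond starting on the next carbon out, and the methoxymethyl member, `COCN=[N+]=[N-]`, has an oxygen in that place.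

Three questions stay open. How high is the barrier for each group? What else changes from member to member? What does the transition state look like in each?

A word on the energies: here the level is ωB97M-V/def2-TZVP//B3LYP-D3(BJ)/def2-SVP in the gas phase, energies are told in electronic energy and a barrier is measured from the separated molecules, save where something else is named. Set the two members with a double bond side by side: the barrier in electronic energy above the separated molecules at ωB97M-V/def2-TZVP//B3LYP-D3(BJ)/def2-SVP in the gas phase for the allyl member, 18.0 kcal/mol, is lower than that for the vinyl member, 19.6 kcal/mol. Now put the methoxymethyl group against the methyl group: the barrier in electronic energy above the separated molecules at ωB97M-V/def2-TZVP//B3LYP-D3(BJ)/def2-SVP in the gas phase for the methoxymethyl member, 18.2 kcal/mol, and that for the methyl member, 18.6 kcal/mol, are about the same. That leaves the ethyl member, with a barrier for the ethyl member of 18.3 kcal/mol in electronic energy above the separated molecules at ωB97M-V/def2-TZVP//B3LYP-D3(BJ)/def2-SVP in the gas phase. Across the five, the calculation finds a range of 1.6 kcal/mol between the lowest and the highest value of the barrier in electronic energy above the separated molecules at ωB97M-V/def2-TZVP//B3LYP-D3(BJ)/def2-SVP in the gas phase in the series.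

Which other quantity changes from member to member? Take the reaction energy. In rising order of the reaction energy in electronic energy between the separate, relaxed molecules of the two sides at ωB97M-V/def2-TZVP//B3LYP-D3(BJ)/def2-SVP in the gas phase: the methyl member, -78.8 kcal/mol, and the allyl member, -78.4 kcal/mol, and the ethyl member, -77.9 kcal/mol, about the same; the methoxymethyl member, -76.8 kcal/mol; the vinyl member, -75.2 kcal/mol.

Next you look inside the transition state. For that, bond orders are Wiberg bond orders in the IAO basis and charges are IAO charges, at B3LYP-D3(BJ)/def2-SVP. How far have the new bonds come? The transition state is early in all five members, and the two forming bonds have made 22% of their change in bond order on average at the transition state of the vinyl member. Set the ethyl group beside it: the two forming bonds have made 21% of their change in bond order on average at the transition state of the ethyl member.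

Does one new bond run in front in the vinyl member? N9-C1 and N3-C4 are about equally far along at the transition state of the vinyl member, with a synchronicity of 0.97 at the transition state of the vinyl member. Turn to the allyl group: at the transition state of the allyl member, N3-C4 and N9-C1 are about equally far along, with a synchronicity of 0.96 at the transition state of the allyl member.

One atom remains, the one that bears the group. What charge does it carry across the series? The optimised structures have -0.17 e on N3 at the transition state of the vinyl member, -0.19 e on N3 at the transition state of the methyl member and -0.20 e on N3 at the transition state of the ethyl member. Beside these stand -0.20 e on N3 at the transition state of the allyl member and -0.22 e on N3 at the transition state of the methoxymethyl member.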